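`C[SiH:6](C)[O:4]/[CH:5]=[CH:1]\[C:2](C1CC1)=[O:9]`

Two methyl groups and one hydrogen sit on Si6, a cyclopropyl group sits on C2, and C5 and C1 each carry one hydrogen: `C[SiH:6](C)[O:4]/[CH:5]=[CH:1]\[C:2](C1CC1)=[O:9]>>C[SiH:6](C)[O:9]/[C:2](C1CC1)=[CH:1]\[CH:5]=[O:4]`. The step drawn here, read from left to right, is a 1,5-shift of a silyl group between the two oxygens of a silyl enol ether of a 1,3-dicarbonyl compound. In the reactant `C[SiH:6](C)[O:4]/[CH:5]=[CH:1]\[C:2](=[O:9])C1CC1`, Si6 is bonded to O4, and O4 is bonded to C5. C5 is joined to C1 by a double bond, drawn with O4 and C2 on the same side of it. C1 is joined to C2 by a single bond, and C2 is a ketone carbon whose doubly bonded oxygen is O9. The atoms O4, C5, C1, C2 and O9 form an open chain, with Si6 attached at its O4 end. The cyclopropyl group is a three-membered carbon ring, attached through one of its carbons and drawn the same on both sides of the reaction. Between the two oxygens, one bond to silicon is exchanged: O9-Si6 forms and O4-Si6 breaks. Along the chain, the double and single bonds exchange places: C2-C1 rises to a double bond, C1-C5 drops to a single bond, C5-O4 rises to a double bond and O9-C2 drops to a single bond. Si6 keeps its two methyl groups and its hydrogen, and C1 keeps its hydrogen. New in the product `C[SiH:6](C)[O:9]/[C:2](=[CH:1]\[CH:5]=[O:4])C1CC1` are the silyl group on O9, which now links C2 and Si6 through single bonds, and an aldehyde group at C5, with O4 as its oxygen. The new double bond between C2 and C1 is drawn with O9 and C5 on the same side. Counted from the reactant at its lowest located minimum: electronic energies, gas phase, geometries from B3LYP-D3(BJ)/def2-SVP throughout. Between M06-2X/def2-TZVP and ωB97M-V/def2-TZVP this step's barrier moves by -1.4 kcal/mol: from 8.8 kcal/mol to 7.4 kcal/mol. Of its class 49 steps are computed alike: for them that move has a median of -1.4 kcal/mol, and eight of ten lie between -1.9 kcal/mol and -0.8 kcal/mol: this step lies inside that span. A next step of this class computed alike: its barrier at M06-2X/def2-TZVP plus the class's median, give or take 0.6 kcal/mol, is what to expect at ωB97M-V/def2-TZVP: it held in eight of ten or more of these steps. On this step itself 8.8 kcal/mol with the median added gives 7.4 kcal/mol, 0.0 kcal/mol from the 7.4 kcal/mol at ωB97M-V/def2-TZVP: within that allowance.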